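Take the ring first: five members, four carbons and one oxygen, one carbon-carbon double bond, and a cyclopentyl group on a ring carbon next to the oxygen, `C1=C[C@@H](C2CCCC2)OC1`. As drawn, the reaction is `C1CCC([C@H:1]2O[CH2:4][CH:7]=[CH:3]2)C1>>C1CCC([c:1]2o[cH:4][cH:7][cH:3]2)C1.[H][H]`. One molecule goes in, and the drawing holds no other reagent. Two molecules come out, `c1coc(C2CCCC2)c1` and molecular hydrogen, `[H][H]`.

Now the atoms that take part. C1 is the substituted carbon. It carries the cyclopentyl group, the ring oxygen, the alkene carbon C3 and one hydrogen, H1, and it is drawn as a stereocentre. On the other side of the oxygen stands C4, a ring methylene with two hydrogens and no substituent; one of those hydrogens is H4. C4 is joined to C7, the other alkene carbon, and C7 and C3 carry one hydrogen each. So the two carbons that give up a hydrogen both sit on the oxygen, and each sits next to one end of the double bond.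

Then the changes, read straight from the two drawings. H1-C1 breaks, C4-H4 breaks, and H1-H4 forms, so one hydrogen from each side of the oxygen leaves as a single molecule. The ring keeps its five atoms and rearranges its bonds: C1-C3 rises to a double bond, C7-C4 rises to a double bond, and C3-C7 drops to a single bond. The ring of the product is a furan with two double bonds, and the stereocentre at C1 is gone. The cyclopentyl group stays on C1, and the oxygen stays between C1 and C4.

Energies are electronic, at B3LYP-D3(BJ)/def2-SVP; the barrier is counted from the minimum at the reactant end of the path; each number in a solvent rests on single points at the gas-phase geometries and is set against the gas phase; 0.5 kcal/mol or less counts as about the same.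

For this step the calculation gives a barrier of 50.3 kcal/mol in the gas phase.

In acetonitrile the conductor-like model raises the barrier by 0.1 kcal/mol and SMD leaves it unchanged to the tenth of a kcal/mol: both count as about the same as in the gas phase.

In toluene the conductor-like model leaves the barrier unchanged to the tenth of a kcal/mol and SMD raises it by 0.1 kcal/mol: both count as about the same as in the gas phase.

In the conductor-like model the barrier comes out about the same in acetonitrile and in toluene: 0.1 kcal/mol apart.

Charges are IAO charges.

The named atoms are the ring carbons C1, C3, C7 and C4 and the hydrogens H1 and H4: at them H1-C1 and C4-H4 break, H1-H4 forms, C1-C3 and C7-C4 each rise to a double bond, and C3-C7 drops to a single bond.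

At the transition state the named atoms bear 0.12 e less charge, signs aside, than at the reactant end of the path.

In every 100 steps computed alike whose named atoms bear over 0.10 e less charge, signs aside, at the transition state, acetonitrile in the conductor-like model lowers the barrier in 31, raises it in 33 and leaves it about the same in 36: this step belongs to the 36 with about the same barrier; in SMD acetonitrile leaves this step's barrier about the same.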